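The bonds to be made and broken stand in the reaction as drawn, `CS[C:6](=[S:1])[O:3][CH2:5][C@@H:2](C)C(C)C>>CS[C:6]([SH:1])=[O:3].CC(C)[C:2](C)=[CH2:5]`: H2-S1 forms, H2-C2 breaks and C5-O3 breaks.

As drawn, from left to right, this step is a Chugaev elimination.

The reactant `CS[C:6](=[S:1])[O:3][CH2:5][C@@H:2](C)C(C)C` is a xanthate ester: C6 bears a doubly bonded S1, a methylthio group and O3, and O3 is joined to the methylene carbon C5. C5 is bonded to C2, which carries H2, a methyl group and an isopropyl group, and which is a stereocentre as drawn. Two molecules stand on the product side. One, `CS[C:6](=[O:3])[SH:1]`, has C6 bearing a doubly bonded O3, the methylthio group and S1, and S1 carries the former H2 as a thiol. The other, `[CH2:5]=[C:2](C)C(C)C`, is an alkene with a methylene end at C5, and its C2 bears the methyl and isopropyl groups and is no longer a stereocentre. H2 passes from C2 to S1, and C5-O3 breaks, which parts the two molecules. C2-C5 rises to a double bond, O3-C6 rises to a double bond, and C6-S1 drops to a single bond. At the transition state the reacting atoms S1, C6, O3, C5, C2 and H2 form a ring of six atoms.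

Both levels are run on one set of geometries, from B3LYP-D3(BJ)/def2-SVP; the comparison is of electronic energies in the gas phase; reaction energies are differences between the separate, relaxed molecules of the two sides. From B3LYP-D3(BJ)/def2-SVP to B3LYP-D3(BJ)/def2-TZVP this step's reaction energy goes from 12.0 kcal/mol to 6.4 kcal/mol; that is a shift of -5.6 kcal/mol. In this class, with 148 steps counted, the same change of level shifts the reaction energy by -5.9 kcal/mol in the median, by -7.3 kcal/mol to -5.0 kcal/mol in eight of ten; among those counted, this step lies inside that span. As to a further step of the class, the estimate of the reaction energy at B3LYP-D3(BJ)/def2-TZVP is the value at B3LYP-D3(BJ)/def2-SVP less 5.9 kcal/mol; 1.4 kcal/mol is the margin, as far as that span reaches from the median; the margin is on the shift between the two levels alone, not on how accurate either level is. This step by the rule: 12.0 kcal/mol less 5.9 kcal/mol comes to 6.1 kcal/mol, against 6.4 kcal/mol at B3LYP-D3(BJ)/def2-TZVP; the difference, 0.3 kcal/mol, is inside the margin.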